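In `C/[CH:8]=[CH:1]\[CH2:4][O:6]/[CH:3]=[CH:7]/F` an oxygen, O6, joins two unsaturated arms. On one side it is bonded to the methylene carbon C4, which leads on to the double bond between C1 and C8; C8 carries a methyl group. On the other side O6 is bonded to C3, which is doubly bonded to C7, and C7 carries a fluorine. The two far ends of the chain, C7 and C8, are each substituted.

Which bonds must change to reach `C[C@H:8]([CH:1]=[CH2:4])[C@H:7](F)[CH:3]=[O:6]`? C7-C8 forms and O6-C4 breaks. C3-O6 rises to a double bond, giving the aldehyde, and C4-C1 rises to a double bond, giving the vinyl end. C7-C3 drops to a single bond, and C1-C8 drops to a single bond. C7 and C8 are now neighbouring stereocentres, one with the fluorine and one with the methyl group.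

What shape does the saddle point take? The six reacting atoms form a ring there, and the calculation finds it as a boat.

How high is the climb, and is there one number for it? A convention is needed before any value: energies are given in electronic energy at ωB97M-V/def2-TZVP//B3LYP-D3(BJ)/def2-SVP in the gas phase, unless something else is named, and a barrier is counted from the reactant at its lowest located minimum.

What comes out under that convention? The computed answer is a barrier of 35.4 kcal/mol in electronic energy above the reactant at its lowest located minimum at ωB97M-V/def2-TZVP//B3LYP-D3(BJ)/def2-SVP in the gas phase.

From where else can the count start? The path that leads back from the saddle point ends in a minimum of its own, and counting from it yields a barrier of 33.7 kcal/mol in electronic energy above the minimum at the reactant end of the path at ωB97M-V/def2-TZVP//B3LYP-D3(BJ)/def2-SVP in the gas phase.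

What do other levels say on the same geometries? Side by side, the barrier in electronic energy above the reactant at its lowest located minimum in the gas phase, always with the saddle point and the minima on both sides as optimised at B3LYP-D3(BJ)/def2-SVP, comes to 28.4 kcal/mol at B3LYP-D3(BJ)/def2-SVP, 27.0 kcal/mol at B3LYP-D3(BJ)/6-31G(d), 35.3 kcal/mol at M06-2X/6-311+G(d,p) and 35.4 kcal/mol at ωB97M-V/def2-TZVP.

How do two of these stand against the geometry's own level? For one of them, in electronic energy in the gas phase, the change from B3LYP-D3(BJ)/def2-SVP to B3LYP-D3(BJ)/6-31G(d)//B3LYP-D3(BJ)/def2-SVP lowers the barrier, counted from the reactant at its lowest located minimum, by 1.3 kcal/mol. For the other, in electronic energy in the gas phase, the change from B3LYP-D3(BJ)/def2-SVP to M06-2X/6-311+G(d,p)//B3LYP-D3(BJ)/def2-SVP raises the barrier, counted from the reactant at its lowest located minimum, by 6.9 kcal/mol.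

What does a surrounding medium do to the climb? With toluene in one model, going from the gas phase to a conductor-like polarizable continuum model of toluene at B3LYP-D3(BJ)/def2-SVP, in electronic energy, moves the barrier, counted from the reactant at its lowest located minimum, by 0.5 kcal/mol, which counts as about the same. With toluene in the second model, going from the gas phase to the SMD (solvation model based on density) continuum model of toluene at B3LYP-D3(BJ)/def2-SVP, in electronic energy, moves the barrier, counted from the reactant at its lowest located minimum, by 0.5 kcal/mol, which counts as about the same. With acetonitrile, going from the gas phase to the SMD (solvation model based on density) continuum model of acetonitrile at B3LYP-D3(BJ)/def2-SVP, in electronic energy, moves the barrier, counted from the reactant at its lowest located minimum, by 0.7 kcal/mol, which counts as about the same.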